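`C[Si](C)(C)C[C@H:3]1[CH:7]=[CH:8][CH2:9][C:2](=O)[O:6]1`

C9-C2 and C3-O6 are the two bonds that have to break in `C[Si](C)(C)C[C@H:3]1[CH:7]=[CH:8][CH2:9][C:2](=O)[O:6]1>>C[Si](C)(C)C/[CH:3]=[CH:7]\[CH:8]=[CH2:9].O=[C:2]=[O:6]`.

The step drawn here, read from left to right, is a retro-hetero-Diels-Alder loss of carbon dioxide from a 3,6-dihydro-2-pyranone to a diene.

What is the molecule on the left? It is a six-membered ring of five carbons and one oxygen: O6 is bonded to C2 and C3, C2 to C9, C9 to C8, C8 to C7 by a double bond, and C7 to C3.

What sits at the reacting atoms? C2 is the carbonyl carbon of the cyclic ester and carries the oxygen outside the ring. C3 is a stereocentre with one hydrogen and the trimethylsilylmethyl group. C9 is a methylene carbon.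

What stands on the right? There are two molecules. One is carbon dioxide, built from C2, O6 and the carbonyl oxygen. The other is an open-chain diene with the carbon sequence C3, C7, C8, C9. The trimethylsilylmethyl group stands on C3, C9 is a terminal methylene, and the double bond C7-C3 is drawn cis.

Which bonds differ in the drawing beyond the two that break? O6-C2 rises to a double bond. C7-C3 rises to a double bond, and C9-C8 rises to a double bond. C8-C7 drops to a single bond. The stereocentre at C3 is gone.

The comparison is of electronic energies in the gas phase; only the level of the energy changes: the geometries are those of B3LYP-D3(BJ)/def2-SVP; a reaction energy is the difference between the separate, relaxed molecules of the two sides.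

At B3LYP-D3(BJ)/def2-SVP this step's reaction energy is 2.8 kcal/mol; at B3LYP-D3(BJ)/def2-TZVP it is -4.5 kcal/mol: the reaction energy shifts by -7.3 kcal/mol; the two levels give the reaction energy opposite signs.

Among the 492 steps counted for this class, shifts run from -7.1 kcal/mol to -5.9 kcal/mol in eight cases of ten, with a median of -6.4 kcal/mol; among those counted, this step lies under that span.

For a further step in this class, the class's rule gives its reaction energy at B3LYP-D3(BJ)/def2-TZVP as the one at B3LYP-D3(BJ)/def2-SVP less 6.4 kcal/mol, with a margin of 0.7 kcal/mol, as far as that span reaches from the median; the margin is on the shift between the two levels alone, not on how accurate either level is.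

On this step: 2.8 kcal/mol less 6.4 kcal/mol gives -3.6 kcal/mol; at B3LYP-D3(BJ)/def2-TZVP the calculation gives -4.5 kcal/mol, 0.9 kcal/mol away, outside the margin. B3LYP-D3(BJ)/def2-TZVP puts this step's reaction energy too low: on the same geometries ωB97M-V/def2-TZVP gives +2.8 kcal/mol. Whether the step is uphill or downhill therefore depends on the level.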